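How high is the barrier to turning about the bond between the rings in each of these three molecules, and how do the barriers rank? Both energies and geometries rest on OrbMol v2, a neural network potential. Take the drawings first, one at a time, and look at what flanks each bond before asking which atoms meet.

Case A is `c1c2c(c(CC)cc1)c[cH:7][c:1]([c:5]2[O:6]C(C)=O)-[c:2]1[c:4](c(C)c[o:3]1)COC(C)=O`, a naphthalene joined by its C1 to C2 of a furan. Around C1-C2 of case A, C4 bears a methylene carbon, O3 is bare, C5 bears an ester oxygen and C7 bears a hydrogen. O6 carries an acetyl group, and the oxygen on the methylene arm carries another. The furan has a methyl group on the ring carbon beside C4, and an ethyl group sits on the other ring of the naphthalene.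

Case B is `c1(-c2ccc(cc2)CC(O)=O)cc(Cl)c(cc1)NC(=O)C[O:8][c:11]1cc[n:12][n:13]1-[c:15]1[c:9](cc(c[cH:10]1)C)Cl`, a pyrazole whose N13 holds a benzene ring at C15. Next to the axis of case B, C11 bears an ether oxygen, N12 is bare, C9 bears a chlorine and C10 bears a hydrogen. That benzene ring has a methyl group opposite C15. From O8 an amide chain runs out to a chlorinated biaryl that ends in a carboxylic acid.

Case C is `c12c(=O)[n:20]([c:18](-[c:16]3[c:17](cc(OC)c[cH:19]3)[CH3:21])[n:22]n2c(cc1C(CC)CC)C)CC(C)C`, a benzene ring held by C16 to C18 of a fused pair of rings, a pyrrole sharing a bond with a triazinone. Around C16-C18 of case C, C19 bears a hydrogen, C17 bears a methyl group, N22 is bare and N20 bears a methylene carbon. The benzene ring also has a methoxy group opposite C16, and a ring carbonyl stands beside N20.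

These molecules differ in more than the groups beside the axis. Now follow the motion.

The step, each time, is a turn around the bond linking two aromatic rings, through the flat form. Here is which atoms meet in each case. At the transition state C5 of case A faces O3 and C7 faces C4. On the edge where C5 of case A faces O3, the closest contact at the saddle point is O6···O3 at 2.59 Å. Going through the plane brings C11 of case B past C10 and N12 past C9. Where C11 of case B passes C10, the nearest approach is O8···H10 at 2.02 Å. At the saddle point C17 of case C faces N22 and C19 faces N20. Where C17 of case C passes N22, the nearest approach is H21···N22 at 2.44 Å.

Next, read the ring angles along each path. The angle between the two ring planes of case A is about 80° at the start, 4° at the transition state and about 45° at the end. At the transition state the angle between the two ring planes of case B comes to 1°; it is about 65° at the start and about 65° at the end. The angle between the two ring planes of case C is about 75° at the start, 13° at the saddle and about 70° at the end. The potential approximates ωB97M-V in def2-TZVPD.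

Now to the energies. Counting starts at the starting minimum, with gas-phase electronic energy. The passage through the plane costs a barrier of 2.9 kcal/mol for case A. One starting conformer of each molecule was followed. The other two drawings give a climb of 10.0 kcal/mol to the saddle point for case B and a 15.3 kcal/mol barrier for case C. From the lowest barrier to the highest the order is case A, case B, case C. The end of case A lies at 0.2 kcal/mol against the start, which counts as level. The end minus the start of case B comes to 0.6 kcal/mol, and the two count as level. End minus start of case C is 0.1 kcal/mol, too little to call one the lower. Each molecule has a single computed saddle point here, and others may exist.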